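The reactant `C[c:2]1[cH:6][n:5]([CH3:3])[n:9][n:1]1` is a five-membered ring made of three adjacent nitrogens, N1, N9 and N5, and two carbons, C2 and C6. N5 carries the methyl group whose carbon is C3. Its ring neighbour C6 carries a hydrogen, and C2 carries a second methyl group that keeps its place throughout. In the product `C[C:2]1=[N:1][N:9]=[N:5][C@H:6]1[CH3:3]` the carbon C3 is attached to C6, which now bears a hydrogen and a methyl group and has four single bonds. Read with its labels, the change is `C[c:2]1[n:1][n:9][n:5]([CH3:3])[cH:6]1>>C[C:2]1=[N:1][N:9]=[N:5][C@H:6]1[CH3:3]`. C3-N5 breaks and C3-C6 forms, so the methyl group moves from one ring atom to the adjacent one. As drawn, the product has double bonds between C2 and N1 and between N9 and N5.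

From the structures alone, the forecaster pictured the methyl group passing through a bridged arrangement bonded in part to both N5 and C6. The forecaster reasoned that the ring would give up its delocalised electrons and that nothing would compensate for that. It reasoned further that a methyl group, lacking a lone pair or a pi system, should be a poor migrating group, and a very demanding climb was expected for that reason. The forecaster assumed a product lying above the reactant in energy, so that the transition state should look like the product. The old bond to nitrogen was expected to give way ahead of the new carbon-carbon bond. The forecaster expected one continuous event through one saddle point, with no intermediate.

Two conventions are needed for what follows. For the energies, unless something else is named, an energy here is an electronic energy at B3LYP-D3(BJ)/def2-SVP in the gas phase, and a barrier is counted from the minimum at the reactant end of the path. For the bonding, by bond order is meant the Wiberg bond order in the IAO basis, by charge the IAO charge.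

The path is followed from the reactant end, with attention on the two contacts of the migrating carbon. 5% into the stretch of the path in which the bonds change, the electronic energy at B3LYP-D3(BJ)/def2-SVP in the gas phase stands at 44.3 kcal/mol above the minimum at the reactant end of the path; C3-C6 is 2.19 Å long (bond order 0.04), C3-N5 is 1.56 Å long (0.91). The next thing to locate is the top of the profile. In the calculation, the transition state comes at 49% of the stretch of the path in which the bonds change. A point lying close to it displays both contacts of C3 side by side: 50% into the stretch of the path in which the bonds change, the electronic energy at B3LYP-D3(BJ)/def2-SVP in the gas phase stands at 72.4 kcal/mol above the minimum at the reactant end of the path; C3-C6 is 1.97 Å long (bond order 0.46), C3-N5 is 1.90 Å long (0.44). On the location of the saddle point, the blind forecast that the transition state would be late does not hold: judged by how far the bond changes have come, the transition state is central.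

How do the two bonds of C3 stand relative to each other along the way? For the bond to nitrogen, C3-N5 is half changed at 47% of the stretch of the path in which the bonds change; for the bond to carbon, C3-C6 is half changed at 53% of that stretch. Concerning the sequence, the blind forecast that C3-N5 would change before C3-C6 along the path has the numbers leaning in its favour: they put C3-N5 ahead, though not by enough on every measure for a firm call.

Beyond the saddle point the same two distances remain the ones to watch, now near the product end. 98% into the stretch of the path in which the bonds change, the electronic energy at B3LYP-D3(BJ)/def2-SVP in the gas phase stands at 40.5 kcal/mol above the minimum at the reactant end of the path; C3-C6 is 1.62 Å long (bond order 0.92), C3-N5 is 2.17 Å long (0.05). The blind forecast that the path would run in one stage holds: the path has a single stage.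

What remains is the height of the climb. The path itself has a barrier in electronic energy above the minimum at the reactant end of the path at B3LYP-D3(BJ)/def2-SVP in the gas phase that comes to 72.5 kcal/mol. A single-point evaluation on the same geometries yields a barrier in electronic energy above the minimum at the reactant end of the path at ωB97M-V/def2-TZVP//B3LYP-D3(BJ)/def2-SVP in the gas phase that comes to 67.8 kcal/mol. As to the height, the blind forecast of 68.0 kcal/mol for the barrier in electronic energy above the minimum at the reactant end of the path at B3LYP-D3(BJ)/def2-SVP in the gas phase was 4.5 kcal/mol too low.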